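At the reactant end of the path two molecules lie side by side: the alkene `C[CH:2]=[CH2:4]` and the peracid `C[C:8](=[O:9])[O:10][OH:3]`. In the alkene, C2 and C4 are joined by a double bond, and C2 carries a methyl group. In the peracid, the carbonyl carbon C8 bears the doubly bonded oxygen O9 and the singly bonded oxygen O10; O10 is joined to the terminal oxygen O3, and O3 holds the hydrogen H3. The products are the epoxide `C[C@@H:2]1[CH2:4][O:3]1`, a ring of three atoms, and the acid `C[C:8]([OH:9])=[O:10]`.

Comparing the two sides gives the list of changes. C4-O3 forms and C2-O3 forms, so O3 ends up bridging the two carbon atoms. C4-C2 drops to a single bond. O3-O10 breaks, which frees the oxygen from the rest of the peracid. O3-H3 breaks and H3-O9 forms, so the hydrogen moves to the former carbonyl oxygen. Within the acid group, O10-C8 rises to a double bond and C8-O9 drops to a single bond. Three bonds form and two break in a single reaction equation.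

The drawn structures leave several things open. Where on the path does the transition state lie? Do the two new bonds from O3 to carbon change as a pair? Does the hydrogen move while the oxygen is being handed over, or at another part of the path? How high is the barrier?

Two conventions are needed for what comes next: by bond order is meant the Wiberg bond order in the IAO basis, and energies are given in electronic energy at B3LYP-D3(BJ)/def2-SVP in the gas phase, unless something else is named, and a barrier is counted from the complex of the two partners.

The place to look at is the top of the energy profile, where the five forming and breaking bonds can be inspected side by side: at 43% of the stretch of the path in which the bonds change the electronic energy at B3LYP-D3(BJ)/def2-SVP in the gas phase is 19.5 kcal/mol above the complex of the two partners, with C4-O3 at 2.05 Å (bond order 0.34), C2-O3 at 2.07 Å (0.30), H3-O9 at 1.59 Å (0.17), O3-H3 at 1.02 Å (0.69), O3-O10 at 1.85 Å (0.51). This is the saddle point itself, as the transition state lies at 43% of the stretch of the path in which the bonds change. For the two bonds from O3 to carbon, C4-O3 and C2-O3 are about equally far along at the transition state, and along the path C4-O3 and C2-O3 change together. The hydrogen is the other matter of interest at this geometry: at the transition state, O3-H3 is less advanced than O3-O10, and C4-O3 is further along than H3-O9 at the transition state.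

The next thing to examine is the hydrogen between O3 and O9, at a point beyond the saddle point: at 78% of the stretch of the path in which the bonds change the electronic energy at B3LYP-D3(BJ)/def2-SVP in the gas phase is 3.8 kcal/mol above the complex of the two partners, with C4-O3 at 1.72 Å (bond order 0.74), C2-O3 at 1.76 Å (0.67), H3-O9 at 1.38 Å (0.37), O3-H3 at 1.18 Å (0.49), O3-O10 at 2.16 Å (0.12). The two bonds to H3 belong to one event, for along the path H3-O9 and O3-H3 change together. Their place relative to the oxygen transfer is settled as well: along the path O3-H3 lags behind O3-O10, and along the path H3-O9 lags behind C4-O3. As for the overall form of the profile, the path runs in one stage.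

There remains the height of the climb. The path just followed has a barrier of 19.5 kcal/mol in electronic energy above the complex of the two partners at B3LYP-D3(BJ)/def2-SVP in the gas phase. A single-point energy on the same geometries yields a barrier of 28.1 kcal/mol in electronic energy above the complex of the two partners at ωB97M-V/def2-TZVP//B3LYP-D3(BJ)/def2-SVP in the gas phase.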